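Which bonds have to be made here, and which ones change their order? Take the reaction as you see it drawn: `CC(=O)OC[C:5](COC(C)=O)=[C:9]=O.C[C:2]#[CH:6]>>CC(=O)OC[C:5]1(COC(C)=O)[C:9](=O)[C:2](C)=[CH:6]1`. The step drawn here, read from left to right, is a [2+2] cycloaddition of a ketene with an alkyne to a cyclobutenone.

Two bonds form: C5-C6 and C9-C2. What else changes? C5-C9, the carbon-carbon double bond of the ketene, drops to a single bond, and C2-C6, drawn triple in the alkyne, stands as a double bond in the product.

Now, what are your two molecules? In the ketene, C9 carries the oxygen atom through a double bond, and you will find that oxygen as the ketone oxygen of the product. C5, at the other end of the ketene unit, bears two acetoxymethyl groups, each a methylene carbon joined through oxygen to an acetyl group. The alkyne is propyne: C2 bears a methyl group, and C6 is the terminal carbon with one hydrogen.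

Which end meets which? You can read it from the labels: the hydrogen-bearing carbon of the alkyne is tied to the carbon with the two acetoxymethyl groups, and the methyl-bearing carbon is tied to the carbonyl carbon. Count round the product and you get a four-membered ring, in the order C5, C9, C2, C6.

The zero of every barrier is the separated molecules; every structure stays as optimised in the gas phase; a solvent model changes the energy alone; barriers are told in electronic energy, at B3LYP-D3(BJ)/def2-SVP. This step has a barrier of 21.1 kcal/mol in the gas phase and one of 20.7 kcal/mol in a conductor-like polarizable continuum model of acetonitrile: a change of -0.4 kcal/mol. Taking the 80 counted steps of the class together, the shifts centre on a median of -1.7 kcal/mol, with eight of ten inside -3.2 kcal/mol to -0.4 kcal/mol; this step, itself counted, lies at the upper edge of that span. When a further step of the class is taken up, the barrier in the gas phase less 1.7 kcal/mol serves as the estimate of the one in the conductor-like model of acetonitrile, in most cases within 1.5 kcal/mol, the span's greatest distance from the median; that margin is on the change of medium alone; more than half of the median shift is margin here (1.5 kcal/mol of 1.7 kcal/mol): the direction carries to a further step, the size much less so. With this step's own numbers the rule reads 21.1 kcal/mol less 1.7 kcal/mol, or 19.4 kcal/mol; computed in the conductor-like model of acetonitrile, the barrier is 20.7 kcal/mol, a distance of 1.3 kcal/mol, inside the margin; the barrier in the gas phase, left as it is, lies 0.4 kcal/mol from the value computed in the conductor-like model of acetonitrile: nearer than the rule's estimate.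

How often such an estimate holds was counted on some computed cases of the class; for further cases it may hold less often.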